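What barrier and which bond lengths at the saddle point belong to the step `[N:6]1(CCC[CH2:2][Br:5])CC[C@@]2(C1)Oc1ccccc1[C@@H]2n1cccc1>>[Br-:5].c1cc2O[C@]3([C@H](c2cc1)n1cccc1)C[N+:6]1(CCC[CH2:2]1)CC3`?

On seeing the structures, the forecaster reasoned that N6 would attack C2 at the end of its own chain and expel bromide. The change drawn is a displacement of bromide by an amine of the same chain, which closes a ring. The forecaster reasoned that two neutral groups would become a cation and an anion. It thought that only the attraction within that pair would stabilise the separation. The forecaster concluded that this separation of charge would make the transition state late and would raise its energy. It expected Br5-C2 to be stretched beyond its normal length, and it expected C2-N6 to be longer than a finished bond. Bromide should leave well and the amine should attack well, and the forecaster argued that both would lower the barrier. It judged C2 to be unhindered. The forecaster argued that the tether would keep the backside angle at C2 from reaching a straight line, and it expected some cost from that bend. It assumed that the reactant would be folded with the lone pair of N6 directed towards C2, so little of that cost should appear in the barrier. The forecaster judged that the fused ring system and the pyrrole ring would be remote and should have only a small effect.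

The answer now turns to the calculation. The geometries and energies rest on OrbMol v2, a neural network potential. Throughout, the measure is gas-phase electronic energy, from the starting minimum, save where noted. For this ring closure the calculation arrives at a barrier that comes to 23.9 kcal/mol. The blind forecast of 24.0 kcal/mol for the barrier lay 0.1 kcal/mol too high. The energy balance of the step is a reaction energy that comes to -4.5 kcal/mol from the first minimum to the last, with the products together as an ion pair. The path was followed from one initial conformer.

Next come the two bonds that change. Here, bond orders are of Wiberg's kind, by GFN2-xTB. The saddle point shows Br5-C2 with a bond order of 0.56 at the transition state, beside C2-N6 with a bond order of 0.32. By these bond orders, the transition state lies earlier than the late one that the forecaster expected. The geometry of the breaking bond has Br5-C2 measuring 1.95 Å at the reactant end and Br5-C2 at 2.49 Å at the saddle point. The guess of 2.55 Å for Br5-C2 turned out 0.06 Å too long. The new bond to nitrogen appears with C2-N6 of length 2.03 Å in the transition structure and C2-N6 at 1.50 Å in the path's last minimum. The blind forecast of 2.08 Å for C2-N6 at the saddle proved 0.05 Å too long. The potential was fitted to ωB97M-V in def2-TZVPD.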